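`CO[c:4]1[cH:1][cH:9]o[cH:2]1.c1csc([CH:7]=[O:5])c1>>CO[C:4]1=[CH:1][C@H:9]2O[C@@H:2]1[C@@H:7](c1cccs1)[O:5]2`

`N#C[c:4]1[cH:1][cH:9]o[cH:2]1.c1csc([CH:7]=[O:5])c1>>N#C[C:4]1=[CH:1][C@@H:9]2O[C@H:2]1[C@H:7](c1cccs1)[O:5]2`

The pair shown is made of two reactions of a single class: from left to right as drawn, a hetero-Diels-Alder reaction of a diene with a heterodienophile each time.

The one change between the two structures is the group on C4: a methoxy group in the methoxy member, a cyano group in the cyano member. On the left-hand side of each reaction stand two separate molecules. One is a furan ring with that group on C4; around the ring the atoms are C4, C1, C9, the ring oxygen and C2. The other is a thiophene aldehyde, whose carbon C7 carries the thiophene ring and a double bond to O5. On the right-hand side stands one bicyclic molecule. It has two bonds that the left-hand side lacks, C2-C7 and C9-O5, and these close a six-membered ring of C2, C4, C1, C9, O5 and C7, with the ring oxygen as a bridge between C2 and C9. No bond breaks outright. C7-O5, C2-C4 and C1-C9 each drop to a single bond, and C4-C1 rises to a double bond. In both members the changed group stands on C4 on each side: on an atom whose bonds change, and next to C2, one end of the new C2-C7 bond.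

The reaction energies compared are electronic ones, for the gas phase; right-hand side less left-hand side, taken between the separate, relaxed molecules of the two sides: that is either member's reaction energy; the four numbers rest on the structures optimised at B3LYP-D3(BJ)/def2-SVP; reaction energies are ranked with their signs, the more negative being the lower, and not ranked at 1.0 kcal/mol or less apart.

At B3LYP-D3(BJ)/def2-SVP, 3.5 kcal/mol is computed as the reaction energy of the methoxy member, 10.4 kcal/mol as that of the cyano member; the methoxy member's reaction energy is the lower of the two, by 6.9 kcal/mol.

The methoxy member's reaction energy at B3LYP-D3(BJ)/def2-TZVP amounts to 8.3 kcal/mol, the cyano member's to 14.8 kcal/mol; the two differ by 6.5 kcal/mol, with the methoxy member the lower.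

The cyano member's reaction energy less the methoxy member's equals the energy of an exchange on paper, in which the cyano member's reaction runs forwards and the methoxy member's backwards.

The methoxy member's reaction energy shifts by +4.8 kcal/mol between B3LYP-D3(BJ)/def2-SVP and B3LYP-D3(BJ)/def2-TZVP; the cyano member's shifts by +4.4 kcal/mol; the difference reads +6.9 kcal/mol at B3LYP-D3(BJ)/def2-SVP and +6.5 kcal/mol at B3LYP-D3(BJ)/def2-TZVP and so changes by 0.4 kcal/mol.

The count for this class covers 527 pairs built from 530 reactions: one reaction energy shifts by 6.7 kcal/mol and a pair's difference by 0.4 kcal/mol (median sizes); in eight pairs out of ten the difference changes by 1.0 kcal/mol at most; a lower member is named at B3LYP-D3(BJ)/def2-SVP in 381 pairs; at B3LYP-D3(BJ)/def2-TZVP that member stays lower in 360, gives way in 2, and the call is too close in 19; this pair is part of that count.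

In the case of one more pair from this class, the difference at B3LYP-D3(BJ)/def2-SVP is kept as the estimate at B3LYP-D3(BJ)/def2-TZVP, with 1.0 kcal/mol either way covering eight cases out of ten; of the 381 ranked pairs the ranking survives in 360; single reaction energies are shifted at least twice as much, 6.7 kcal/mol against 0.4 kcal/mol in the median; agreement between the two settings is counted; the accuracy of either level is a separate matter.

This pair: a change of 0.4 kcal/mol in the difference, within the 1.0 kcal/mol that covers eight pairs in ten; the ranking is the same both times: the methoxy member lies lower at B3LYP-D3(BJ)/def2-SVP and at B3LYP-D3(BJ)/def2-TZVP.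

How often such an estimate holds was counted on some computed cases of the class; for further cases it may hold less often.

The reaction energies are better taken from ωB97M-V/def2-TZVP, which on the same geometries gives -1.8 kcal/mol for the methoxy member and +5.6 kcal/mol for the cyano member.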